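The step is drawn as `[Au+:6]<-1(<-[C:7](c2cc(-c3ccc(F)cc3)cc(NC(=[O:3])c3cnccc3)c2[NH2:1])#[C:5]1C)<-[P:2](c1ccccc1)(c1ccccc1)c1ccccc1>>[Au:6](<-[P:2](c1ccccc1)(c1ccccc1)c1ccccc1)[C:7]1=[C:5]([NH2+:1]c2c(NC(c3cnccc3)=[O:3])cc(cc12)-c1ccc(cc1)F)C`. At one end of the drawing lies a fluorophenyl group on a benzene ring. That ring also carries an amide nitrogen acylated by a pyridylcarbonyl group with oxygen O3, the amine N1 with its hydrogen H1, and the alkyne carbon C7. C7 is bonded to C5, which bears a methyl group, and both alkyne carbons hold Au6 side-on. The ligands of Au6 at the start include triphenylphosphine. The step is the attack of an ortho heteroatom on an aryl alkyne bound to gold. By the drawing, C5-N1 forms, and Au6-C5 breaks. The source of structures and energies is OrbMol v2 (a neural network potential). The complex bears a single positive charge in all, with no counterion.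

The forecaster was given the drawing, the kind of step, the method and a note on the starting form, but no number. The forecaster took triphenylphosphine, a strong and bulky donor, to make the gold cation a good but not extreme activator of the alkyne and to support the vinyl-gold bond arising at C7. It read the ring closure as an endo attack of N1, an aniline nitrogen with its lone pair partly delocalised into the arene, on the methyl-bearing C5, while the metal slipped from side-on contact to a single bond at C7. The methyl group was judged to hinder C5 slightly yet help it carry positive charge, and the bending of the alkyne demanded by the closure was counted as a cost in strain. The amide carbonyl O3 was expected to hydrogen-bond to the developing ammonium and ease the barrier, and the aryl and pyridyl groups were expected to matter little. The forecaster reasoned that the product, a nitrogen-protonated indole, gained a ring but lacked full aromatic use of the nitrogen lone pair, and it set the new sigma bonds against the lost cation-alkyne attraction and the charge localised on the ammonium, judging the step only slightly downhill. With so even a balance, the saddle point was placed roughly central to slightly late.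

OrbMol v2 was fitted to ωB97M-V/def2-TZVPD; a small network trained at this level on similar steps corrected its electronic energies. Zero-point energy is left out of the electronic energies. Barriers are counted from the first minimum, in gas-phase electronic energy, if nothing else is said. The path crosses a saddle point 12.1 kcal/mol above the start in electronic energy. The path began from a single starting conformer. For the barrier in electronic energy the forecast stood at 14.0 kcal/mol, 1.9 kcal/mol too high. The step also has a barrier of 11.8 kcal/mol in free energy (298 K, one atmosphere, low modes after Grimme). Thermal terms stem from the potential without the correction. The step ends 14.2 kcal/mol below its start in electronic energy, and the free energy of the step at 298 K comes to -11.2 kcal/mol. For end minus start in electronic energy the guess stood at -3.0 kcal/mol, 11.2 kcal/mol too high. The profile also carries a barrier of 26.3 kcal/mol in electronic energy for the way back.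

C5-N1 is 2.39 Å at the saddle point and 1.50 Å after the step. On C5-N1 in the transition structure the forecaster said 2.00 Å, which is 0.39 Å too short. At the saddle point Au6-C5 comes to 2.73 Å; it is 2.29 Å before the step and 3.09 Å after the step. The forecast of 2.70 Å for Au6-C5 at the saddle proved 0.03 Å too short. Au6-C7 stands at 2.11 Å in the transition structure, against 2.30 Å before the step and 2.06 Å after the step. At the transition state C7-C5 stands at 1.25 Å; it is 1.23 Å before the step and 1.34 Å after the step. At the saddle point the angle Au6-C7-C5 comes to 106°; it is 74° before the step and 130° after the step. The angle P2-Au6-C7 moves from 169° at the transition state to 174° after the step. The contact H1···O3 is 1.9 Å before the step, 1.9 Å at the saddle and 1.8 Å after the step.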